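Student: Where on the path from `CC(=O)COC(N)=O` to `O=C1CO1` and `CC(N)=O` does each of the four bonds change, and how high is the climb?

Tutor: Start with what the drawing shows. In `C[C:9](=O)[CH2:7]O[C:4](=O)[NH2:2]` the methylene carbon C7 sits between two groups. On one side it is bonded to C9, the carbon of a ketone that also carries a methyl group. On the other side it is bonded to an oxygen, and that oxygen is bonded to C4, a carbonyl carbon that carries the amino nitrogen N2. The products are `O=[C:4]1O[CH2:7]1`, a ring of three atoms made of C4, the oxygen and C7, and `C[C:9](=O)[NH2:2]`, in which N2 sits on C9. Four bonds are involved. C7-C4 forms and C9-N2 forms. C7-C9 breaks and C4-N2 breaks. At the transition state the reacting atoms C7, C4, N2 and C9 make a ring of four atoms.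

What would one expect from the structures alone? The forecaster reasoned that the nitrogen would attack the ketone carbon as a nucleophile. It reasoned that this attack would build a tetrahedral centre at C9, and that this centre would then expel C7. The forecaster therefore expected C9-N2 to change before C7-C9. The remaining changes were expected to come as a second, coupled stage, so that the path would run in two stages over one saddle. The forecaster judged the small carbonyl-bearing ring to be a costly product, and it reasoned that such an unfavourable product side should place the transition state late. The forecaster also expected a very high barrier, since a carbon-carbon bond would have to be cleaved within a four-centre arrangement.

Now walk the path. Two conventions come before any number: the bond orders are of Wiberg's kind, in the IAO basis and the charges are IAO charges, and unless something else is named, an energy here is an electronic energy at B3LYP-D3(BJ)/def2-SVP in the gas phase, and a barrier is counted from the minimum at the reactant end of the path.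

Look at a point in the opening part of the stretch, and read the two bonds at C9 against the two bonds at C4: at 24% of the stretch of the path in which the bonds change the electronic energy at B3LYP-D3(BJ)/def2-SVP in the gas phase is 62.7 kcal/mol above the minimum at the reactant end of the path, with C7-C4 at 2.10 Å (bond order 0.04), C9-N2 at 1.85 Å (0.37), C7-C9 at 1.93 Å (0.72), C4-N2 at 1.43 Å (0.98).

Next, ask where the top lies. In the calculation the transition state comes at 52% of the stretch of the path in which the bonds change. The top of the path corresponds to a barrier of 86.8 kcal/mol in electronic energy above the minimum at the reactant end of the path at B3LYP-D3(BJ)/def2-SVP in the gas phase. A single-point energy on the same geometry gives a barrier of 87.8 kcal/mol in electronic energy above the minimum at the reactant end of the path at ωB97M-V/def2-TZVP//B3LYP-D3(BJ)/def2-SVP in the gas phase. On the height of the climb, the blind forecast of 68.0 kcal/mol for the barrier in electronic energy above the minimum at the reactant end of the path at B3LYP-D3(BJ)/def2-SVP in the gas phase was 18.8 kcal/mol too low. As for the place of the saddle, the blind forecast that the transition state would be late does not hold: judged by how far the bond changes have come, the transition state is central.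

How do the bonds stand relative to each other at the top? There C9-N2 is further along than C4-N2 at the transition state, and C7-C9 is further along than C7-C4 at the transition state.

Do the bonds change one after the other over the whole path? For the two bonds to nitrogen, along the path C4-N2 lags behind C9-N2. For the two bonds that break, along the path C7-C9 changes before C4-N2. The midpoints can be read bond by bond: C9-N2 is half changed at 41% of the stretch of the path in which the bonds change, and C7-C9 is half changed at 41% of that stretch. Turning to the sequence at C9: the blind forecast that C9-N2 would change before C7-C9 along the path stays open: the calculation does not settle it. The forecast that the path would run in two stages does not hold: the path has a single stage.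

Finally, go to the product end and look at what remains between C4 and N2 and at the ring bond from C7 to C4: at 99% of the stretch of the path in which the bonds change the electronic energy at B3LYP-D3(BJ)/def2-SVP in the gas phase is 51.0 kcal/mol above the minimum at the reactant end of the path, with C7-C4 at 1.46 Å (bond order 0.94), C9-N2 at 1.38 Å (1.15), C7-C9 at 2.78 Å (0.00), C4-N2 at 2.19 Å (0.12).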